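`CC[C:1]#[N+:5][CH-:3][C:7]1=[C:8]([CH3:9])CCCC1`

What does one group on C1 do to a hydrogen shift? Start with the ethyl member, drawn with its reacting atoms labelled: `CC[C:1]#[N+:5][CH-:3][C:7]1=[C:8]([CH3:9])CCCC1>>CC/[CH:1]=[N:5]/[CH:3]=[C:7]1/CCCC[C:8]1=[CH2:9]`. You see a six-membered ring with a methyl group on C8. The carbon of that methyl group is C9, and H9 sits on it. C7, the ring neighbour of C8, carries C3, then comes N5, and N5 is triple-bonded to C1. What has to happen? H9-C9 breaks and H9-C1 forms. Along the way, C9-C8 rises to a double bond, C7-C3 rises to a double bond and C8-C7 drops to a single bond. The trifluoromethyl member is `CC1=C([CH-][N+]#CC(F)(F)F)CCCC1`, with the ring and the chain unchanged.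

So where does the change sit? Directly on C1, an atom that gains a bond in this step. That leaves you with three open questions. What happens to the barrier? Where does H9 stand at each transition state? What charge does C1 carry there?

Take the barrier. The level is ωB97M-V/def2-TZVP//B3LYP-D3(BJ)/def2-SVP in the gas phase, the energies are given in electronic energy and a barrier is counted from the reactant at its lowest located minimum, unless something else is named. In the calculation, from the ethyl member to the trifluoromethyl member the barrier in electronic energy above the reactant at its lowest located minimum at ωB97M-V/def2-TZVP//B3LYP-D3(BJ)/def2-SVP in the gas phase goes up by 2.5 kcal/mol, from 16.6 kcal/mol to 19.1 kcal/mol.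

Now go to the transition states, where bond orders are Wiberg bond orders in the IAO basis and charges are IAO charges, at B3LYP-D3(BJ)/def2-SVP. The group stands on C1. The bond to ask about next is H9-C1, and its partner is H9-C9. How long are they? H9-C1 at the transition state of the ethyl member, 1.40 Å, is longer than H9-C9, 1.32 Å, and H9-C9 at the transition state of the trifluoromethyl member, 1.30 Å, is shorter than H9-C1, 1.41 Å. Set the two members side by side, and the two members are about the same in the H9-C1 distance, the H9-C9 distance, the charge on H9 and the charge on C9, all at the transition state.

How far has each bond come? At the transition state of the ethyl member, H9-C9 and H9-C1 are about equally far along, and H9-C9 and H9-C1 are about equally far along at the transition state of the trifluoromethyl member. Along the path as a whole, the transition state is central in both members.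

Now look at the atom that carries the group. At the saddle points, the charge on C1 at the transition state of the ethyl member, 0.02 e, is more positive than that at the transition state of the trifluoromethyl member, -0.06 e.

Where does the step end? The ethyl member arrives at `[CH2:9]=[C:8]1CCCC/[C:7]1=[CH:3]/[N:5]=[CH:1]/CC` and the trifluoromethyl member at `[CH2:9]=[C:8]1CCCC/[C:7]1=[CH:3]/[N:5]=[CH:1]/C(F)(F)F`, each with a methylene end on the ring and C1 doubly bonded to N5. For the whole step, the calculation finds that the reaction energy in electronic energy between the reactant and the product, each at its lowest located minimum at ωB97M-V/def2-TZVP//B3LYP-D3(BJ)/def2-SVP in the gas phase for the trifluoromethyl member, -23.0 kcal/mol, is higher than that for the ethyl member, -25.3 kcal/mol.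

One comparison remains, for you to set beside the barriers you have already seen: the barrier in electronic energy above the reactant at its lowest located minimum at B3LYP-D3(BJ)/def2-SVP in the gas phase for the ethyl member, 13.9 kcal/mol, and that for the trifluoromethyl member, 14.8 kcal/mol, are about the same.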